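Look at the two molecules on the board, the diene `COC/[CH:9]=[CH:3]/[CH:2]=[CH2:1]` and the aldehyde `c1coc(C[CH:5]=[O:7])n1`. What sits on the reacting atoms? The diene runs along the chain C1, C2, C3, C9. C1 is a methylene end, and C9, at the other end, carries the methoxymethyl group. In the aldehyde, C5 is double-bonded to O7 and carries one hydrogen and a methylene group, and that methylene leads on to a five-membered ring holding one oxygen and one nitrogen.

How can these two combine? Two bonds form, and a six-membered ring closes, in either of two ways. On the meta paths C1-C5 and C9-O7 form, and O7 ends up between the two substituted carbons. On the ortho paths C9-C5 and C1-O7 form, and the two substituted carbons end up bonded to each other. In both pairings C1-C2, C3-C9 and C5-O7 drop to single bonds, and C2-C3 rises to a double bond. Each pairing also comes under two names, exo and endo, which gives you four paths. What do you want to know about them? How far has each new bond come at each transition state, how high is each barrier, and what tells the four transition states apart?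

Two conventions before we follow the paths. Energies are given in electronic energy at ωB97M-V/def2-TZVP//B3LYP-D3(BJ)/def2-SVP in the gas phase and a barrier is counted from the separated molecules, unless something else is named. By bond order is meant the Wiberg bond order in the IAO basis, at B3LYP-D3(BJ)/def2-SVP.

Start with the exo meta path, `COC/[CH:9]=[CH:3]/[CH:2]=[CH2:1].c1coc(C[CH:5]=[O:7])n1>>COC[C@H:9]1[CH:3]=[CH:2][CH2:1][C@H:5](Cc2ncco2)[O:7]1`, where the reacting atoms form a ring of six atoms. How far have its new bonds come? C1-C5 has covered 48% of the way to its product bond order at the transition state of the exo meta path, and C9-O7 has covered 33% of the way to its product bond order.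

Now switch the pairing and keep the name: the exo ortho path, `COC/[CH:9]=[CH:3]/[CH:2]=[CH2:1].c1coc(C[CH:5]=[O:7])n1>>COC[C@H:9]1[CH:3]=[CH:2][CH2:1][O:7][C@@H:5]1Cc1ncco1`. Here C9-C5 has covered 46% of the way to its product bond order at the transition state of the exo ortho path, and C1-O7 has covered 38% of the way to its product bond order.

Next comes the endo ortho path, `COC/[CH:9]=[CH:3]/[CH:2]=[CH2:1].c1coc(C[CH:5]=[O:7])n1>>COC[C@H:9]1[CH:3]=[CH:2][CH2:1][O:7][C@H:5]1Cc1ncco1`, with the same pair of bonds under the other name. At its saddle point, C9-C5 has covered 47% of the way to its product bond order at the transition state of the endo ortho path, and C1-O7 has covered 42% of the way to its product bond order.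

Then the endo meta path, `COC/[CH:9]=[CH:3]/[CH:2]=[CH2:1].c1coc(C[CH:5]=[O:7])n1>>COC[C@@H:9]1[CH:3]=[CH:2][CH2:1][C@H:5](Cc2ncco2)[O:7]1`. Once again, C1-C5 has covered 50% of the way to its product bond order at the transition state of the endo meta path, and C9-O7 has covered 32% of the way to its product bond order. Which of the two bonds stands further along on this path? At the transition state of the endo meta path, C1-C5 is further along than C9-O7.

So how high are the four barriers? In rising order of the barrier in electronic energy above the separated molecules at ωB97M-V/def2-TZVP//B3LYP-D3(BJ)/def2-SVP in the gas phase: the endo meta path, 18.1 kcal/mol; the exo meta path, 20.8 kcal/mol, and the endo ortho path, 21.1 kcal/mol, about the same; the exo ortho path, 24.2 kcal/mol. Overall, you have a range of 6.1 kcal/mol between the lowest and the highest value of the barrier in electronic energy above the separated molecules at ωB97M-V/def2-TZVP//B3LYP-D3(BJ)/def2-SVP in the gas phase in the series.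

Put the two meta paths side by side. The barrier in electronic energy above the separated molecules at ωB97M-V/def2-TZVP//B3LYP-D3(BJ)/def2-SVP in the gas phase of the endo meta path lies 2.7 kcal/mol below that of the exo meta path. The endo meta path is favoured over the exo meta path, of the paths computed. Now keep the name endo and change the pairing: the barrier in electronic energy above the separated molecules at ωB97M-V/def2-TZVP//B3LYP-D3(BJ)/def2-SVP in the gas phase of the endo ortho path lies 3.0 kcal/mol above that of the endo meta path.

What sets the transition states apart? Take the balance between the two forming bonds. In rising order of the synchronicity at the transition state: the endo meta path, 0.77, and the exo meta path, 0.81, about the same; the exo ortho path, 0.91, and the endo ortho path, 0.94, about the same. And where do they stand along their paths? The transition state is central in all four paths.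

What about the products? For `COC[C@H]1C=CC[C@H](Cc2ncco2)O1` you have a reaction energy on the exo meta path of -29.9 kcal/mol in electronic energy between the separate, relaxed molecules of the two sides at ωB97M-V/def2-TZVP//B3LYP-D3(BJ)/def2-SVP in the gas phase. For `COC[C@@H]1C=CC[C@H](Cc2ncco2)O1` you have a reaction energy on the endo meta path of -30.9 kcal/mol in electronic energy between the separate, relaxed molecules of the two sides at ωB97M-V/def2-TZVP//B3LYP-D3(BJ)/def2-SVP in the gas phase. For `COC[C@H]1C=CCO[C@H]1Cc1ncco1` you have a reaction energy on the endo ortho path of -30.5 kcal/mol in electronic energy between the separate, relaxed molecules of the two sides at ωB97M-V/def2-TZVP//B3LYP-D3(BJ)/def2-SVP in the gas phase. For `COC[C@H]1C=CCO[C@@H]1Cc1ncco1` you have a reaction energy on the exo ortho path of -29.4 kcal/mol in electronic energy between the separate, relaxed molecules of the two sides at ωB97M-V/def2-TZVP//B3LYP-D3(BJ)/def2-SVP in the gas phase.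

Finally, look at the barriers once more, this time from the method that supplied the geometries. The meta pairing shows a barrier of 14.8 kcal/mol in electronic energy above the separated molecules at B3LYP-D3(BJ)/def2-SVP in the gas phase on the exo meta path and a barrier of 12.1 kcal/mol in electronic energy above the separated molecules at B3LYP-D3(BJ)/def2-SVP in the gas phase on the endo meta path. The ortho pairing shows a barrier of 14.9 kcal/mol in electronic energy above the separated molecules at B3LYP-D3(BJ)/def2-SVP in the gas phase on the endo ortho path and a barrier of 16.3 kcal/mol in electronic energy above the separated molecules at B3LYP-D3(BJ)/def2-SVP in the gas phase on the exo ortho path.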